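A: How high is the barrier for this step?

B: Start from the drawing first: `Cc1cccc2c1nc([CH:5]=[O:1])n2Cc1c(F)cccc1F.[RuH2:6]<-1<-2(<-[NH:4](CC[P]2(C(C)C)C(C)C)CC[P]1(C(C)C)C(C)C)<-[C-]#[O+]>>Cc1cccc2c1nc([CH2:5][O-:1])n2Cc1c(F)cccc1F.[RuH+:6]<-1<-2(<-[C-]#[O+])<-[P](C(C)C)(C(C)C)CC[NH:4]1CC[P]2(C(C)C)C(C)C`

A: On the left I see a benzimidazole ring with a methyl group on its benzene ring and a fluorinated benzyl group on one ring nitrogen. The aldehyde C5-O1 sits on the ring carbon between the two nitrogens.

B: Behind both geometries and energies stands a neural network potential, OrbMol v2.

A: What sits on the metal?

B: At the start Ru6 carries carbon monoxide and an amine pincer with two diisopropylphosphino arms. Two-carbon chains join N4 to each phosphorus, and each arm forms a five-membered ring with Ru6. Beside these, Ru6 holds H6 and a second hydride.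

A: Which atoms move?

B: In the drawing C5-H6 forms, and Ru6-H6 breaks. In the end form, O1 is an alkoxide and C5 carries the former H6.

A: What happens here is the shift of a hydride from a pincer complex of ruthenium to a carbonyl group, as far as the ion pair. What does the drawing leave open? Do the partners begin apart?

B: At the start the two molecules make up one complex.

A: And what becomes of H4?

B: H4 stays on N4, and at the end it holds O1 in an ion pair, and its own move was not followed.

A: Does H6 part from the metal entirely?

B: At the end H6 still bridges to Ru6, though no bond is drawn.

A: Are there bond lengths for the two ends?

B: No bond lengths are given for the start and the end, as too few were checked.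

A: What does the transition state look like?

B: C5-H6 reads 1.65 Å in the transition structure, and Ru6-H6 is 1.75 Å in the transition structure. At the saddle point the angle Ru6-H6-C5 comes to 147°. O1-C5 is 1.25 Å in the transition structure, and Ru6-N4 is 2.18 Å in the transition structure.

A: Where are O1 and H4 at that point?

B: O1···H4 is 1.78 Å at the saddle, and N4-H4 measures 1.03 Å in the transition state. At the saddle point the angle N4-H4-O1 comes to 165°.

A: Now the energies. What stands behind them?

B: OrbMol v2 imitates ωB97M-V/def2-TZVPD; a small network trained at that level on like steps corrected the electronic energies. The electronic energies hold no zero-point energy, and a hydrogen moves in this step. Barriers are counted from the starting minimum, in gas-phase electronic energy.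

A: Back to my question, then: how high?

B: This step has a barrier that comes to 3.5 kcal/mol. The barrier starts from a single conformer and arrangement of the partners, and a lower one may exist.

A: And where does it finish?

B: The end lies 4.5 kcal/mol below the start.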